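The 4-fluorophenyl member: `CC(C)(C)[S@@:6](=[O:7])[S:3][CH2:9]c1ccc(F)cc1>>CC(C)(C)[S:6][OH:7].Fc1ccc([CH:9]=[S:3])cc1`. The 3,5-difluorophenyl member: `CC(C)(C)[S@:6](=[O:7])[S:3][CH2:9]c1cc(F)cc(F)c1>>CC(C)(C)[S:6][OH:7].Fc1cc(F)cc([CH:9]=[S:3])c1`. As drawn, from left to right, either reaction is a syn elimination of a thiosulfinate over five centres, giving a thiocarbonyl compound and a sulfenic acid.

Same in both: the reacting core. S6 carries a tert-butyl group and a double bond to O7, and its single bond runs to S3. S3 is bonded to C9, a methylene carbon that also carries an aryl ring, and H9 is one of the two hydrogens on C9. O7 takes up H9: H9-O7 forms and H9-C9 breaks. S3-S6 breaks in the same step. C9-S3 rises to a double bond, and S6-O7 drops to a single bond. At the transition state H9, C9, S3, S6 and O7 form a ring of five atoms.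

The one change between the two is the aryl group on C9. That ring stands directly on an atom whose bond to H9 breaks, and its fluorines stand further off, on ring carbons outside the five reacting atoms. In the 4-fluorophenyl member, one fluorine sits para to the ring carbon bonded to C9. In the 3,5-difluorophenyl member, two fluorines sit meta to that carbon, and the para position carries hydrogen.

Products: both reactions give the sulfenic acid `CC(C)(C)[S:6][OH:7]`, with S6 bonded to O7 and O7 bonded to the former H9. The other product has C9 double-bonded to S3 and keeps the aryl ring on C9: `Fc1ccc(C=S)cc1` from the 4-fluorophenyl member, `Fc1cc(F)cc(C=S)c1` from the 3,5-difluorophenyl member.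

Both levels use one set of geometries, optimised at B3LYP-D3(BJ)/def2-SVP; the kind of energy and the medium stay the same throughout: electronic energy, in the gas phase; two barriers that lie 1.0 kcal/mol or less apart count as too close to call; the two barriers have the same kind of zero: the reactant at its lowest located minimum.

At B3LYP-D3(BJ)/def2-SVP one finds a barrier of 14.9 kcal/mol for the 4-fluorophenyl member and of 14.5 kcal/mol for the 3,5-difluorophenyl member, a gap of 0.4 kcal/mol: too close to call.

For the 4-fluorophenyl member the barrier at ωB97M-V/def2-TZVP is 25.1 kcal/mol, for the 3,5-difluorophenyl member it is 23.9 kcal/mol; the gap is 1.2 kcal/mol, and the lower barrier is the 3,5-difluorophenyl member's.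

The change from B3LYP-D3(BJ)/def2-SVP to ωB97M-V/def2-TZVP moves the 4-fluorophenyl member's barrier by +10.2 kcal/mol and the 3,5-difluorophenyl member's by +9.4 kcal/mol; the gap, the 3,5-difluorophenyl member's barrier less the 4-fluorophenyl member's, goes from -0.4 kcal/mol to -1.2 kcal/mol: a move of 0.8 kcal/mol.

Among 79 counted pairs that 61 reactions of the class form, by size, the median move is 10.8 kcal/mol for a barrier and 0.7 kcal/mol for a gap, and eight gaps of ten move by 1.3 kcal/mol or less; the order that is called at B3LYP-D3(BJ)/def2-SVP, in 40 pairs, stands at ωB97M-V/def2-TZVP in 30, is turned round in 1 and is too close to call in 9; the count takes in this pair too.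

Should a further pair of this class come up, the gap at ωB97M-V/def2-TZVP is usually found within 1.3 kcal/mol of the gap at B3LYP-D3(BJ)/def2-SVP; a single barrier is another matter: its median move, 10.8 kcal/mol, is at least twice the gap's, 0.7 kcal/mol; what is counted is what the change of level does to a pair's gap, not the error of either level.

This pair's gap moves by 0.8 kcal/mol, within the allowance of 1.3 kcal/mol; at B3LYP-D3(BJ)/def2-SVP the two are too close to call; at ωB97M-V/def2-TZVP the 3,5-difluorophenyl member has the lower barrier.

How often such an estimate holds was counted on some computed cases of the class; for further cases it may hold less often.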